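The question is which bonds change in `[CH:4]#[N+:1][CH2-:3].CCOC(=O)C[C:2]#[CH:9]>>CCOC(=O)C[C:2]1=[CH:9][CH2:3][N:1]=[CH:4]1`, how far they have come at the transition state and how high the barrier is. Partner A is `[CH:4]#[N+:1][CH2-:3]`, which bears N1, C3 and C4, and partner B is `[CH:9]#[C:2]CC(=O)OCC`, which bears C2 and C9. C3 is the methylene end of partner A and has the negative formal charge. It sits on N1, which has the positive formal charge. C4 is a carbon with one hydrogen, triply bonded to N1. C9 is the terminal carbon of the triple bond in partner B and carries one hydrogen. C2 carries a methylene group, and the ethyl ester group sits on that methylene.

The step drawn here, read from left to right, is a 1,3-dipolar cycloaddition of a nitrile ylide to an alkyne. Two bonds form, C4-C2 and C3-C9. The drawn product holds a five-membered ring. C2-C9 and N1-C4 are each drawn triple on the left and double on the right.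

The forecaster reasoned that a nitrile ylide with no stabilising substituents would add readily. It reasoned that the methylene would insulate the triple bond from the ester group. The forecaster concluded that the barrier would be small. It thought that C3 would be the most nucleophilic site and would attack the terminal carbon C9, though that ranking is probably mistaken, as the nucleophilic end of a simple nitrile ylide is usually the nitrile carbon, here C4. The forecaster expected the substituent on C2 to keep C4-C2 long. It expected C3-C9 to be shorter and further along than C4-C2 at the transition state.

What does the saddle point look like? The optimised structure has 2.46 Å for C4-C2 and 2.43 Å for C3-C9 at the transition state. On the first of these bonds, the forecast of 2.60 Å for C4-C2 turned out 0.14 Å too long, which counts as a hit. The forecast of 2.25 Å for C3-C9 turned out 0.18 Å too short. The finished ring has C4-C2 at 1.48 Å at the product end of the path and C3-C9 at 1.50 Å.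

To say how far each bond has come, the charges are IAO charges and the bond orders are of Wiberg's kind, in the IAO basis, at B3LYP-D3(BJ)/def2-SVP. The bond order of C4-C2 at the transition state, 0.21, and that of C3-C9, 0.23, are about the same. C4-C2 stands at 19% of its change in bond order at the transition state, and C3-C9 stands at 22% of its change in bond order. The blind forecast that C3-C9 would be further along than C4-C2 at the transition state does not hold: C3-C9 and C4-C2 are about equally far along at the transition state. The two forming bonds have made 21% of their change in bond order on average at the transition state, and the transition state is early. Among the bonds already present, the calculation has a bond order of 2.64 for C2-C9 at the transition state and a bond order of 1.47 for N1-C3. Along the path the bonds change in one stage.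

Which partner gives electrons? Partner A has given up 0.09 e of charge at the transition state, and partner B has taken up 0.09 e of charge at the transition state. The frontier orbitals of the separate partners can be set beside this: the gap from the HOMO of partner A to the LUMO of partner B at B3LYP-D3(BJ)/def2-SVP, 5.8 eV, is smaller than the gap from the HOMO of partner B to the LUMO of partner A at B3LYP-D3(BJ)/def2-SVP, 6.8 eV.

Turning to the energy, here the level is ωB97M-V/def2-TZVP//B3LYP-D3(BJ)/def2-SVP in the gas phase, energies are told in electronic energy and a barrier is measured from the complex of the two partners, save where something else is named. The climb comes out as a barrier that comes to 12.4 kcal/mol above the complex of the two partners, in electronic energy at ωB97M-V/def2-TZVP//B3LYP-D3(BJ)/def2-SVP in the gas phase. The blind forecast of 7.0 kcal/mol for the barrier in electronic energy above the complex of the two partners at ωB97M-V/def2-TZVP//B3LYP-D3(BJ)/def2-SVP in the gas phase turned out 5.4 kcal/mol too low.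

What does it cost to bend each partner into shape? Counted from the separated molecules, the 10.7 kcal/mol of electronic energy to distort partner A, the 7.3 kcal/mol of electronic energy to distort partner B and the electronic interaction energy of -13.2 kcal/mol between them add up to the barrier of 4.8 kcal/mol in electronic energy above the separated molecules at B3LYP-D3(BJ)/def2-SVP in the gas phase.

Where does the step end? The path closes with a -91.4 kcal/mol reaction energy between the minima at the two ends of the path, in electronic energy at ωB97M-V/def2-TZVP//B3LYP-D3(BJ)/def2-SVP in the gas phase.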